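A: The hydrogen member starts from `[H]/N=[C:9](/[NH:8]C)[NH:4][C:6](=C)N`, the methyl member from `[H]/N=[C:9](\[NH:4][C:6](=C)N)[N:8](C)C`. In both, C6 carries a methylene end and an amino group and is bound to N4. N4 sits on C9, and C9 also carries N8 and a doubly bound nitrogen. N8 bears one methyl group and a hydrogen in the first structure and two methyl groups in the second.

B: What has to happen in the step?

A: N8-C6 forms and N4-C6 breaks, so C6 moves from N4 to N8 across C9. The products are drawn with a negative N4 and a positive N8: `[H]/N=[C:9](\[NH-:4])[N@H+:8](C)[C:6](=C)N` and `[H]/N=[C:9](\[NH-:4])[N+:8](C)(C)[C:6](=C)N`. The one change therefore sits directly on N8, an atom that gains a bond.

B: What would one expect from the structures alone?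

A: The forecaster reasoned that the barrier would depend on how well the developing charges were stabilised at a transition state resembling the product. It assumed that N4 would not discriminate between the members. The forecaster argued that a second methyl group on N8 would stabilise the positive charge there. It expected that nitrogen to attack C6 more readily as well. The forecaster judged that any penalty from a third carbon on N8 should count for less than this electronic stabilisation. The forecaster expected the methyl member to have the lower barrier by the margin that one extra alkyl group would give a partly formed positive centre. What follows is electronic energy at ωB97M-V/def2-TZVP on geometries from B3LYP-D3(BJ)/def2-SVP in the gas phase wherever nothing else is named, with each barrier counted from the minimum at the reactant end of the path. On the order of the two barriers, the blind forecast that the methyl member would have the lower barrier holds: the barrier in electronic energy above the minimum at the reactant end of the path at ωB97M-V/def2-TZVP//B3LYP-D3(BJ)/def2-SVP in the gas phase for the hydrogen member, 63.1 kcal/mol, is higher than that for the methyl member, 60.6 kcal/mol. The blind forecast of 4.0 kcal/mol for the gap by which the methyl member would lie below the other, both barriers taken in electronic energy above the minimum at the reactant end of the path at ωB97M-V/def2-TZVP//B3LYP-D3(BJ)/def2-SVP in the gas phase, came out 1.5 kcal/mol too large, which counts as a hit.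

B: And the effect of the change, as one number?

A: In the calculation, the barrier in electronic energy above the minimum at the reactant end of the path at ωB97M-V/def2-TZVP//B3LYP-D3(BJ)/def2-SVP in the gas phase of the methyl member lies 2.5 kcal/mol below that of the hydrogen member.

B: Now the transition states.

A: At each one, N4, C6, N8 and C9 form a ring of four atoms. For what comes next, the charges are IAO charges and the bond orders are of Wiberg's kind, in the IAO basis, at B3LYP-D3(BJ)/def2-SVP.

B: The new methyl group sits on N8. The bond to ask about next is N8-C6.

A: The optimised structures give this contrast: N8-C6 at the transition state of the hydrogen member, 1.72 Å, is shorter than that bond at the transition state of the methyl member, 1.76 Å.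

B: And the breaking bond?

A: Here N4-C6 at the transition state of the methyl member, 1.79 Å, is longer than that bond at the transition state of the hydrogen member, 1.75 Å.

B: How evenly do the two bonds change in the hydrogen member?

A: N8-C6 at the transition state of the hydrogen member, 1.72 Å, and N4-C6, 1.75 Å, are about the same. As for progress, N8-C6 is further along than N4-C6 at the transition state of the hydrogen member.

B: And the place of the saddle point on the path?

A: The transition state is central in both members.

B: What charge sits on N8 there?

A: The charge on N8 at the transition state of the hydrogen member, -0.16 e, is more negative than that at the transition state of the methyl member, -0.03 e.

B: And on C6 and N4?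

A: The two members are about the same in the charge on C6 and the charge on N4, all at the transition state.

B: Where does the step end?

A: The reaction energy in electronic energy between the minima at the two ends of the path at ωB97M-V/def2-TZVP//B3LYP-D3(BJ)/def2-SVP in the gas phase for the methyl member, 32.2 kcal/mol, is higher than that for the hydrogen member, 28.0 kcal/mol.

B: What barriers does the method used for the geometries give?

A: For the first member, the calculation comes to a barrier for the hydrogen member of 63.9 kcal/mol in electronic energy above the minimum at the reactant end of the path at B3LYP-D3(BJ)/def2-SVP in the gas phase. Beside it stands a barrier for the methyl member of 62.9 kcal/mol in electronic energy above the minimum at the reactant end of the path at B3LYP-D3(BJ)/def2-SVP in the gas phase.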